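`CC[C:1]#[N+:9][N-:7]C.C[Si](C)(C)[C:3]#[CH:6]>>CC[c:1]1[n:9][n:7](C)[c:3]([Si](C)(C)C)[cH:6]1`

`CC[C:1]#[N+:9][N-:7]C.CC(C)(C)[C:3]#[CH:6]>>CC[c:1]1[n:9][n:7](C)[c:3](C(C)(C)C)[cH:6]1`

Each of the two reactions drawn here, read from left to right, is a 1,3-dipolar cycloaddition of a nitrile imine to an alkyne.

The trimethylsilyl member and the tert-butyl member share one dipole: a nitrile imine whose chain runs from C1, which carries an ethyl group, through N9 to N7, which carries a methyl group. Drawn with formal charges, N9 is positive and N7 negative. The partner in each member is a terminal alkyne with the triple bond C6-C3; C6 carries a hydrogen, and C3 carries the substituent. The same two bonds form in both reactions: C1-C6 joins the carbon of the dipole to the unsubstituted end of the alkyne, and N7-C3 joins the methyl-bearing nitrogen to the substituted end. No bond breaks as drawn; C1-N9 and C6-C3, triple bonds in the reactants, end as ring bonds of the product. The one group that is changed is the group on C3: a trimethylsilyl group, attached through silicon, in one member, and a tert-butyl group, attached through a quaternary carbon, in the other. It stands directly on an atom that gains a bond. Each product is a pyrazole, a ring of five atoms, with the ethyl group on C1, the methyl group on N7, hydrogen on C6 and the changed group on C3.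

Both members' barriers are counted from the separated molecules; two barriers that lie 1.0 kcal/mol or less apart count as too close to call; the numbers compared are electronic energies in the gas phase; each structure is the one optimised at B3LYP-D3(BJ)/def2-SVP, whatever the level of its energy. At M06-2X/def2-TZVP the calculation gives 7.0 kcal/mol for the trimethylsilyl member and 10.1 kcal/mol for the tert-butyl member: the two lie 3.1 kcal/mol apart, and the trimethylsilyl member has the lower barrier. At ωB97M-V/def2-TZVP one finds a barrier of 5.6 kcal/mol for the trimethylsilyl member and of 8.6 kcal/mol for the tert-butyl member, a gap of 3.0 kcal/mol with the trimethylsilyl member as the lower. Going from M06-2X/def2-TZVP to ωB97M-V/def2-TZVP, the barrier of the trimethylsilyl member moves by -1.4 kcal/mol, that of the tert-butyl member by -1.5 kcal/mol: the gap (the tert-butyl member's barrier less the trimethylsilyl member's) goes from +3.1 kcal/mol to +3.0 kcal/mol and so moves by 0.1 kcal/mol. Across 134 counted pairs of 152 reactions in this class, a gap moves by 0.2 kcal/mol in the median where a barrier moves by 1.5 kcal/mol (sizes alone), and by 0.5 kcal/mol or less in eight pairs of ten; counted over the 79 pairs whose gap is called at M06-2X/def2-TZVP: the same order at ωB97M-V/def2-TZVP in 73, the other order in none, too close to call in 6; the count takes in this pair too. Should a further pair of this class come up, what the gap is at M06-2X/def2-TZVP serves as the estimate at ωB97M-V/def2-TZVP, and eight of ten stay within 0.5 kcal/mol of that; a single barrier is another matter: its median move, 1.5 kcal/mol, is at least twice the gap's, 0.2 kcal/mol; what is counted is what the change of level does to a pair's gap, not the error of either level. This pair's gap moves by 0.1 kcal/mol, within the allowance of 0.5 kcal/mol; the trimethylsilyl member has the lower barrier at M06-2X/def2-TZVP and at ωB97M-V/def2-TZVP alike: the order holds.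

How often such an estimate holds was counted on some computed cases of the class; for further cases it may hold less often.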